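Read the groups around the reacting atoms in `CC(C)O[C:9](=[O:6])[CH:2]=[C:5]=[O:8].C[C:3](C(F)F)=[O:7]>>CC(C)O[C:9]1=[CH:2][C:5](=[O:8])[O:7][C@@:3](C)(C(F)F)[O:6]1`. In the left-hand molecule, C9 is the ester carbon: it carries the isopropoxy group and a double bond to O6. Next to it stands C2, a carbon with one hydrogen. C5 has double bonds on both sides, to C2 and to O8, so this end of the molecule is a ketene, and C5 carries no other group. In the right-hand molecule, `C[C:3](=[O:7])C(F)F`, C3 is a ketone carbon with a double bond to O7, and it carries a methyl group and a difluoromethyl group.

Now take the product, `CC(C)O[C:9]1=[CH:2][C:5](=[O:8])[O:7][C@@:3](C)(C(F)F)[O:6]1`. It has a six-membered ring made of C9, C2, C5, O7, C3 and O6. Four of these ring atoms come from the ester partner, namely O6, C9, C2 and C5, and two come from the ketone, namely C3 and O7. Two new bonds close the ring: O6-C3 forms between the ester's carbonyl oxygen and the ketone carbon, and C5-O7 forms between the ketone oxygen and the ketene carbon. No atom leaves either partner. C2 keeps its one hydrogen, and C9 keeps the isopropoxy group. C3 keeps its methyl and difluoromethyl groups and now carries two ring oxygens as well, so it has four different groups and is a stereocentre in the product. How high is the barrier to this ring closure?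

Each number in a solvent rests on single points at the gas-phase geometries, in electronic energy at B3LYP-D3(BJ)/def2-SVP, and is set against the gas phase; the barrier is counted from the complex of the two partners; up to 0.5 kcal/mol counts as about the same. For this step the calculation finds a barrier of 7.4 kcal/mol in the gas phase. Acetonitrile raises the barrier by 1.1 kcal/mol in the conductor-like model and raises it by 0.5 kcal/mol in SMD: the second counts as about the same as in the gas phase. Toluene raises the barrier by 0.6 kcal/mol in the conductor-like model and raises it by 0.2 kcal/mol in SMD: the second counts as about the same as in the gas phase. Acetonitrile and toluene leave the barrier about where the other does, 0.5 kcal/mol apart, both in the conductor-like model. Charges are IAO charges. The labelled atoms are the carbons C2, C3, C5 and C9 and the oxygens O6, O7 and O8 as drawn: O6-C3 and C5-O7 form, C9-C2 rises to a double bond, O6-C9, C2-C5 and C3-O7 each drop to a single bond, and C5-O8 is drawn as a double bond on both sides of the arrow. At the transition state the labelled atoms bear about as much charge, signs aside, as at the reactant end of the path. Take 100 steps computed alike whose labelled atoms bear about as much charge, signs aside, at the transition state: acetonitrile in the conductor-like model lowers the barrier in 46 of them, leaves it about the same in 36 and raises it in 18; this step is among the 18 with the higher barrier; in SMD acetonitrile leaves this step's barrier about the same.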